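`C/[CH:6]=[N:1]/[C:8](C)(C)[CH3:4]`

C8 carries three methyl groups, one of which is C4, and it is bonded to N1. N1 is doubly bonded to C6, which bears a further methyl group and a hydrogen. The reaction as drawn is `C/[CH:6]=[N:1]/[C:8](C)(C)[CH3:4]>>C/[CH:6]=[N+:1](\[CH3:4])[C-:8](C)C`. Read off these structures, C4 moves from C8 to N1: the C4-N1 bond forms and the C8-C4 bond breaks. The reactant carries no formal charges, whereas the product as drawn has a positive formal charge on N1 and a negative one on C8.

The forecaster reasoned that a methyl group would offer no lone pair or pi electrons for bridging. It argued that the migrating group would lose much of its bond to C8 before a meaningful bond to N1 was established. The forecaster judged that breaking a carbon-carbon single bond with so little compensation would be costly, and that the charge separation would add to the barrier. It expected a late transition state resembling the charged product, with C8-C4 largely broken and C4-N1 still somewhat long. The forecaster concluded that C8-C4 would change before C4-N1. It pictured a single transition state, reached in one continuous motion.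

The discussion now passes from expectation to the calculation. In what follows, energies are given in electronic energy at B3LYP-D3(BJ)/def2-SVP in the gas phase, unless something else is named, and a barrier is counted from the minimum at the reactant end of the path. Throughout, the bond orders are of Wiberg's kind, in the IAO basis and the charges are IAO charges.

The bonds to follow along the path are C4-N1 and C8-C4. At 50% of the stretch of the path in which the bonds change the electronic energy at B3LYP-D3(BJ)/def2-SVP in the gas phase is 83.1 kcal/mol above the minimum at the reactant end of the path, with C4-N1 at 1.90 Å (bond order 0.33), C8-C4 at 2.06 Å (0.57). Where does the transition state lie? The transition state lies at 63% of the stretch of the path in which the bonds change. The blind forecast that the transition state would be late does not hold: the two forming and breaking bonds have made 59% of their change in bond order at the transition state, on average: by that measure (under 40% early, over 60% late) it is central; where it lies on the way, in per cent of the stretch, is another measure.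

How high does the path climb? The climb comes out as a barrier of 92.7 kcal/mol in electronic energy above the minimum at the reactant end of the path at ωB97M-V/def2-TZVP//B3LYP-D3(BJ)/def2-SVP in the gas phase. Beside it stands a barrier of 86.8 kcal/mol in electronic energy above the minimum at the reactant end of the path at B3LYP-D3(BJ)/def2-SVP in the gas phase. The blind forecast of 72.0 kcal/mol for the barrier in electronic energy above the minimum at the reactant end of the path at B3LYP-D3(BJ)/def2-SVP in the gas phase came out 14.8 kcal/mol too low.

Do C8-C4 and C4-N1 change together or one after the other? C8-C4 reaches half of its change at 55% of the stretch of the path in which the bonds change, and C4-N1 reaches half of its change at 60% of that stretch. The blind forecast that C8-C4 would change before C4-N1 along the path stays open: the calculation does not settle it. As for the form of the profile, the forecast that the path would run in one stage holds: the path runs in one stage.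

Returning to C4-N1 and C8-C4, at 98% of the stretch of the path in which the bonds change the electronic energy at B3LYP-D3(BJ)/def2-SVP in the gas phase is 70.5 kcal/mol above the minimum at the reactant end of the path, with C4-N1 at 1.54 Å (bond order 0.92), C8-C4 at 2.20 Å (0.05). At 98% of that stretch the path is not yet at its end: the energy there lies 30.8 kcal/mol above the minimum at the product end of the path. The calculation gives a reaction energy in electronic energy between the minima at the two ends of the path at B3LYP-D3(BJ)/def2-SVP in the gas phase that comes to 39.7 kcal/mol.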